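Which groups sit on or next to the reacting atoms in `CCC[C:6]#[N+:3][S-:9].C[C:7]#[C:8]C=O>>CCC[c:6]1[n:3][s:9][c:7](C)[c:8]1C=O`? The nitrile sulfide `CCC[C:6]#[N+:3][S-:9]` has a propyl chain on C6. A triple bond ties C6 to N3, which carries the formal positive charge, and N3 bears S9, which carries the formal negative charge. The alkyne `C[C:7]#[C:8]C=O` has a methyl group on C7 and a formyl group on C8, and a triple bond joins these two carbons. None of the five labelled atoms bears a hydrogen.

As drawn, from left to right, this step is a 1,3-dipolar cycloaddition of a nitrile sulfide to an alkyne.

Which atom of the alkyne meets which end of the nitrile sulfide? The labels answer this. C6, the carbon with the propyl chain, joins C8, the carbon with the formyl group. S9 joins C7, the carbon with the methyl group. Two new bonds form in this step: C6-C8 and S9-C7.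

What happens to the bonds already present? C6-N3 and C8-C7 are each drawn as triple bonds on the left and as ring bonds on the right. The bond between nitrogen and sulfur is present on both sides, and no bond breaks.

What is new in the product `CCCc1nsc(C)c1C=O`? The two new bonds close a five-membered ring that holds one sulfur, one nitrogen and three carbons. The formal charges are gone, and the propyl, methyl and formyl groups are now substituents on three neighbouring ring carbons.

The geometries come from B3LYP-D3(BJ)/def2-SVP; the barriers, electronic energies in the gas phase, count from the separated molecules. This step's barrier reads 8.0 kcal/mol at M06-2X/def2-TZVP and 6.6 kcal/mol at ωB97M-V/def2-TZVP, a move by -1.4 kcal/mol. In its class, 298 steps computed alike, the same change comes to -1.8 kcal/mol in the median and to between -2.5 kcal/mol and -1.2 kcal/mol in eight of ten: this step lies inside that span. The barrier at M06-2X/def2-TZVP with the class's median added came within 0.7 kcal/mol of the barrier at ωB97M-V/def2-TZVP in eight of ten or more of these steps: allow for as much on a next step of the class. Tried on this step: 6.2 kcal/mol expected, 6.6 kcal/mol found at ωB97M-V/def2-TZVP: off by 0.4 kcal/mol, inside the allowance.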